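What happens to the atoms in `C[S@@:1]([CH2:6][CH:4]=[CH2:7])=[N:3]S(=O)(=O)c1ccc([N+](=O)[O-])cc1>>C[S:1][N:3](S(=O)(=O)c1ccc([N+](=O)[O-])cc1)[CH2:7][CH:4]=[CH2:6]`, and how high is the climb?

Let us begin with the drawing. On S1 sit a methyl group, the allyl chain attached through C6, and a double bond to N3. N3 bears a sulfonyl group, and that group carries an aryl ring with a nitro group in the para position. Along the chain the atoms run C6, C4, C7, and the chain's double bond is drawn as C7-C4.

As drawn, from left to right, this step is a [2,3] rearrangement of an allyl sulfilimine to an N-allyl sulfenamide.

On the product side C7 is bonded to N3, and S1 keeps its methyl group and a single bond to N3. So C7-N3 forms and C6-S1 breaks. C7-C4 drops to a single bond and C4-C6 rises to a double bond.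

One convention belongs here, ahead of any talk of progress: the bond orders are of Wiberg's kind, in the IAO basis and the charges are IAO charges, at B3LYP-D3(BJ)/def2-SVP.

Now, what could one foresee from the structures alone? The forecaster reasoned that the sulfonyl group with its nitro substituent would make N3 a weaker nucleophile. It reasoned that this would delay bond formation to C7. The forecaster concluded that cleavage of C6-S1 should run ahead of formation of C7-N3. The forecaster pictured C6-S1 at the transition state as stretched, with most of its bond order lost. C7-N3 should still be long there, with only a minor fraction of its final bond order in place. For the height of the climb, the forecaster reasoned that sulfilimines of this type would rearrange readily under mild warming.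

So let us look at the saddle point. The optimised structure has 2.37 Å for C7-N3 and 2.40 Å for C6-S1 at the transition state. On the forming bond, the forecast of 2.15 Å for C7-N3 is 0.22 Å shorter than the calculated value. The forecast of 2.45 Å for C6-S1 is 0.05 Å longer than the calculated value and counts as a hit. For scale, the ends of the path offer C6-S1 at 1.90 Å at the reactant end of the path and C7-N3 at 1.48 Å at the product end of the path.

How far has each bond come? Back at the transition state, the calculation shows a bond order of 0.41 for C6-S1 at the transition state beside a bond order of 0.25 for C7-N3. C6-S1 has made 49% of its change in bond order, and C7-N3 has made 25% of its change in bond order. Inside the allyl chain we find a bond order of 1.40 for C4-C6 and a bond order of 1.57 for C7-C4. Along the path C6-S1 changes before C7-N3. As for the sequence of the two bonds, the blind forecast that C6-S1 would be further along than C7-N3 at the transition state holds: at the transition state, C6-S1 is further along than C7-N3. This is an early transition state, and along the path the bonds change in one stage.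

That leaves your second question, and energies need their convention: unless the sentence names something else, read every energy as electronic energy at ωB97M-V/def2-TZVP on geometries from B3LYP-D3(BJ)/def2-SVP in the gas phase and every barrier as measured from the reactant at its lowest located minimum. The calculation gives a 23.5 kcal/mol barrier at ωB97M-V/def2-TZVP//B3LYP-D3(BJ)/def2-SVP in the gas phase, in electronic energy, above the reactant at its lowest located minimum. The blind forecast of 22.0 kcal/mol for the barrier in electronic energy above the reactant at its lowest located minimum at ωB97M-V/def2-TZVP//B3LYP-D3(BJ)/def2-SVP in the gas phase lies 1.5 kcal/mol under the calculated value and counts as a hit. The step ends with a -16.6 kcal/mol reaction energy at ωB97M-V/def2-TZVP//B3LYP-D3(BJ)/def2-SVP in the gas phase, in electronic energy, between the reactant and the product, each at its lowest located minimum.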